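Start at the reactant end of the path, and trust only what the structures show: `O=[N+]([O-])c1ccc([C:7]2=[CH:10][C@@:3]3(Cl)[C:1](=O)[O:2][C@@H:6]2[CH:8]=[CH:4]3)cc1>>O=[C:1]=[O:2].O=[N+]([O-])c1ccc(-[c:7]2[cH:6][cH:8][cH:4][c:3](Cl)[cH:10]2)cc1`.

The step drawn here, read from left to right, is a retro-Diels-Alder loss of carbon dioxide from the bicyclic adduct of a 2-pyrone and an alkyne.

Check the left side atom by atom. C3 carries the chlorine and C6 carries a hydrogen, and these two atoms are the bridgeheads of the bicycle. Three bridges of two atoms run between them. One is C1 and O2, with C1 the carbonyl carbon, bonded to C3, and O2 bonded to C6. The second is C10 and C7, joined by a double bond, with the nitrophenyl group on C7 and C7 bonded to C6. The third is C4 and C8, joined by another double bond, with C4 on C3 and C8 on C6.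

Now the right side. Two bonds break as drawn, C3-C1 and C6-O2, and no new bond forms between heavy atoms that were apart. C1 leaves with both of its oxygens as carbon dioxide, and O2-C1 rises to a double bond. The six carbons C3, C10, C7, C6, C8 and C4 stay behind as a benzene ring, with the chlorine on C3 and the nitrophenyl group on C7.

The structures name the bonds; they give neither heights nor distances. For those, the terms need fixing: unless something else is named, an energy here is an electronic energy at B3LYP-D3(BJ)/def2-SVP in the gas phase, and a barrier is counted from the minimum at the reactant end of the path. Likewise, by bond order is meant the Wiberg bond order in the IAO basis, by charge the IAO charge.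

How long are C3-C1 and C6-O2 at the opening of the stretch, and what does that point cost? 3% into the stretch of the path in which the bonds change, the electronic energy at B3LYP-D3(BJ)/def2-SVP in the gas phase stands at 3.6 kcal/mol above the minimum at the reactant end of the path; C3-C1 is 1.61 Å long (bond order 0.82), C6-O2 is 1.57 Å long (0.82).

How high is the pass that C3-C1 and C6-O2 have to cross? The step has to clear a 14.3 kcal/mol barrier in electronic energy above the minimum at the reactant end of the path at B3LYP-D3(BJ)/def2-SVP in the gas phase. Beside it the calculation places an 18.8 kcal/mol barrier in electronic energy above the minimum at the reactant end of the path at ωB97M-V/def2-TZVP//B3LYP-D3(BJ)/def2-SVP in the gas phase.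

Where on the stretch does that pass stand? The transition state comes at 35% of the stretch of the path in which the bonds change.

And how much of their bond order have C3-C1 and C6-O2 given up there? The two breaking bonds have made 40% of their change in bond order at the transition state, on average: by that measure (under 40% early, over 60% late) it is central; where it lies on the way, in per cent of the stretch, is another measure.

The path has a single stage.

What remains of C3-C1 and C6-O2 near the close of the stretch? 97% into the stretch of the path in which the bonds change, the electronic energy at B3LYP-D3(BJ)/def2-SVP in the gas phase stands at 25.6 kcal/mol below the minimum at the reactant end of the path; C3-C1 is 2.42 Å long (bond order 0.06), C6-O2 is 2.28 Å long (0.03).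

The point at 97% of that stretch is not the path's end: its energy stands 32.2 kcal/mol above the minimum at the product end of the path. The step comes out with a reaction energy of -57.8 kcal/mol in electronic energy between the minima at the two ends of the path at B3LYP-D3(BJ)/def2-SVP in the gas phase.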